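`C=[C:6](C)[C:9](=O)[O:4][CH:1](C)[OH:8]`

Notes to self on the fragmentation step. Ring of reacting atoms at the saddle point: five members, C1, H1, C6, C9 and O4. Walk round it on the labelled reactant `C=[C:6](C)[C:9](=O)[O:4][CH:1](C)[OH:8]`. C1 carries H1, the hydroxyl oxygen O8, a methyl group and the ester oxygen O4. O4 is bonded to the carbonyl carbon C9, and C9 is bonded to C6, the substituted carbon of the alkene. H1 closes the ring by bridging from C1 to C6.

What has to happen, read straight off the drawn structures: C6-H1 forms, C1-H1 breaks, C9-C6 breaks, C1-O4 breaks. That cuts the molecule into three fragments. C6 with its new hydrogen leaves as `C=CC`. C9 and O4 leave as `O=[C:9]=[O:4]`, where C9-O4 rises to a double bond. C1 keeps its methyl group and O8 and ends up as `[H]/[O+:8]=[C-:1]\C`, drawn with a formal negative charge on C1 and a formal positive charge on O8; there C1-O8 rises to a double bond. Full equation for later reference: `C=[C:6](C)[C:9](=O)[O:4][CH:1](C)[OH:8]>>[H]/[O+:8]=[C-:1]\C.C=[CH:6]C.O=[C:9]=[O:4]`.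

Three bonds broken and a single new one made, all within the same step. Questions to carry forward: how high is the barrier for this, and how much does the number move when the method changes while the structures stay put?

Convention for everything below: barriers are counted from the minimum at the reactant end of the path; unless something else is named they are given in electronic energy, in the gas phase, at B3LYP-D3(BJ)/def2-SVP. The saddle point and the two minima were optimised at B3LYP-D3(BJ)/def2-SVP; every other method is a single point on those structures.

For the geometry's own method the calculation gives a barrier of 85.2 kcal/mol in electronic energy above the minimum at the reactant end of the path at B3LYP-D3(BJ)/def2-SVP in the gas phase. Stripping the dispersion correction, the calculation gives a barrier of 85.7 kcal/mol in electronic energy above the minimum at the reactant end of the path at B3LYP/def2-SVP//B3LYP-D3(BJ)/def2-SVP in the gas phase. Next functional, now with the triple-zeta basis: the calculation gives a barrier of 93.1 kcal/mol in electronic energy above the minimum at the reactant end of the path at M06-2X/def2-TZVP//B3LYP-D3(BJ)/def2-SVP in the gas phase. For the third functional the calculation gives a barrier of 90.1 kcal/mol in electronic energy above the minimum at the reactant end of the path at ωB97M-V/def2-TZVP//B3LYP-D3(BJ)/def2-SVP in the gas phase.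

Reaction energies, same order of methods. The geometry's own method yields a reaction energy of 50.7 kcal/mol in electronic energy between the minima at the two ends of the path at B3LYP-D3(BJ)/def2-SVP in the gas phase. Then the calculation gives a reaction energy of 49.2 kcal/mol in electronic energy between the minima at the two ends of the path at B3LYP/def2-SVP//B3LYP-D3(BJ)/def2-SVP in the gas phase. After that comes a reaction energy of 51.7 kcal/mol in electronic energy between the minima at the two ends of the path at M06-2X/def2-TZVP//B3LYP-D3(BJ)/def2-SVP in the gas phase. The remaining value is a reaction energy of 48.3 kcal/mol in electronic energy between the minima at the two ends of the path at ωB97M-V/def2-TZVP//B3LYP-D3(BJ)/def2-SVP in the gas phase.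

Now the shifts of the barrier against the geometry's own method. At B3LYP-D3(BJ)/def2-SVP, in electronic energy, the D3(BJ) dispersion term moves the barrier, counted from the minimum at the reactant end of the path, by 0.5 kcal/mol, which counts as about the same. Going from B3LYP-D3(BJ)/def2-SVP to M06-2X/def2-TZVP//B3LYP-D3(BJ)/def2-SVP, in electronic energy in the gas phase, raises the barrier, counted from the minimum at the reactant end of the path, by 7.9 kcal/mol. Going from B3LYP-D3(BJ)/def2-SVP to ωB97M-V/def2-TZVP//B3LYP-D3(BJ)/def2-SVP, in electronic energy in the gas phase, raises the barrier, counted from the minimum at the reactant end of the path, by 5.0 kcal/mol.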